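`C=C/[CH:8]=[CH:5]\[CH:1]=[CH:9]/[CH2:3]c1ccc(Cl)cc1`

One group is all that separates today's two molecules: the substituent on C3 is 4-chlorophenyl in one and cyclobutyl in the other. Here is the 4-chlorophenyl member as a reaction: `C=C/[CH:8]=[CH:5]\[CH:1]=[CH:9]/[CH2:3]c1ccc(Cl)cc1>>C=C[CH2:8]/[CH:5]=[CH:1]\[CH:9]=[CH:3]\c1ccc(Cl)cc1`. The cyclobutyl member starts from `C=C/C=C\C=C/CC1CCC1`.

What can you read off the drawing? H3 leaves C3 and lands on C8, with C9, C1 and C5 in the chain between them. H3-C3 breaks and H3-C8 forms. C3-C9 and C1-C5 rise to double bonds, while C9-C1 and C5-C8 drop to single bonds.

And where does the change sit? On C3 itself, an atom that loses a bond, the very carbon that H3 departs from. That leaves you with two open questions. How high is the barrier for each member? And what, if anything, does the swap do to the bonds at the transition state?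

Energies first. The setting, unless another is named: electronic energy, ωB97M-V/def2-TZVP//B3LYP-D3(BJ)/def2-SVP, the gas phase, with a barrier measured from the reactant at its lowest located minimum. For this pair, from the cyclobutyl member to the 4-chlorophenyl member the barrier in electronic energy above the reactant at its lowest located minimum at ωB97M-V/def2-TZVP//B3LYP-D3(BJ)/def2-SVP in the gas phase goes down by 2.9 kcal/mol, from 41.9 kcal/mol to 39.0 kcal/mol.

Now go to the saddle point of each member, with one convention in hand: bond orders are Wiberg bond orders in the IAO basis, at B3LYP-D3(BJ)/def2-SVP. The group stands on C3. Ask about H3-C3, then about H3-C8, and then about how evenly these two bonds change: how far has each come in each member? Laid side by side, the two members are about the same in the mean share of their change in bond order that the two forming and breaking bonds have made, the share of its change in bond order that H3-C8 has made, the share of its change in bond order that H3-C3 has made and the synchronicity, all at the transition state. And where on the path does the saddle point stand? The transition state is central in both members.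

Follow H3 to the end of the step. It now sits on C8 in `C=C[CH2:8]/[CH:5]=[CH:1]\[CH:9]=[CH:3]\c1ccc(Cl)cc1` and in `C=C[CH2:8]/[CH:5]=[CH:1]\[CH:9]=[CH:3]\C1CCC1`, and C3 carries its group on a new double bond to C9. How do the two ends of the step compare? The reaction energy in electronic energy between the reactant and the product, each at its lowest located minimum at ωB97M-V/def2-TZVP//B3LYP-D3(BJ)/def2-SVP in the gas phase for the 4-chlorophenyl member, 0.6 kcal/mol, is lower than that for the cyclobutyl member, 2.6 kcal/mol.

Here is one last comparison for you to weigh against the barriers you started with: the barrier in electronic energy above the reactant at its lowest located minimum at B3LYP-D3(BJ)/def2-SVP in the gas phase for the cyclobutyl member, 39.7 kcal/mol, is higher than that for the 4-chlorophenyl member, 35.9 kcal/mol.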